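The bonds to be made and broken are read from `CC(C)(C)/[CH:5]=[CH:9]/[CH2:2][Se@@:8](C)=[O:3]>>CC(C)(C)[C@H:5]([O:3][Se:8]C)[CH:9]=[CH2:2]`: C5-O3 forms and C2-Se8 breaks. The step drawn here, read from left to right, is a [2,3]-sigmatropic rearrangement of an allylic sulfoxide or selenoxide (the Mislow-Evans type).

The reactant, `C[Se@@:8](=[O:3])[CH2:2]/[CH:9]=[CH:5]/C(C)(C)C`, is an open-chain selenoxide. Its selenium atom, Se8, carries three groups as drawn: a methyl group, the oxygen O3 on a double bond, and the methylene carbon C2. Se8 is drawn as a stereocentre. C2 is joined to C9, and C9 is joined to C5 by a double bond that is drawn trans, with C2 on one end and a tert-butyl group on the other. These three carbons make up the allyl unit: C2 bears two hydrogens, while C9 and C5 bear one each. C5 is the allyl carbon that carries the tert-butyl group. O3 is bonded to Se8 alone, and C5 has no bond to any atom but carbon and hydrogen. The atoms O3, Se8, C2, C9 and C5 make a chain, and the new bond C5-O3 joins its two ends. The reacting atoms form a ring of five atoms at the saddle point. Three further bonds change their order as drawn: C9-C2 rises to a double bond, C5-C9 drops to a single bond, and Se8-O3 drops to a single bond. The product, `[CH2:2]=[CH:9][C@@H:5]([O:3][Se:8]C)C(C)(C)C`, has a terminal vinyl group made of C9 and C2. C5 now bears oxygen, the vinyl group, the tert-butyl group and one hydrogen, and it is drawn as a stereocentre. O3 now links C5 to Se8, and the selenium atom bears this oxygen and its methyl group.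

Counted from the reactant at its lowest located minimum; in this class one molecule passes through the saddle point; all at B3LYP-D3(BJ)/def2-SVP in the gas phase, the geometries and harmonic frequencies too. Vibrations keep half a quantum each even at absolute zero: the zero-point energy; its change on the way to the saddle point goes into the barrier. 7.1 kcal/mol in electronic energy, 6.6 kcal/mol with zero-point energy: a correction of -0.5 kcal/mol. 114 reactions of the class are counted: their median correction is -0.7 kcal/mol, and four of five run from -1.0 kcal/mol to -0.5 kcal/mol. A margin of 0.3 kcal/mol around the electronic barrier less 0.7 kcal/mol took in at least four in five of these reactions: keep it for a further reaction. Here: 6.4 kcal/mol with the median correction, 6.6 kcal/mol by the calculation: 0.2 kcal/mol apart, inside the margin.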